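Question: how does the ethyl group of `CCC(=O)/C(N)=C/N` travel from the carbonyl carbon to the far end of the enamine, and what does the passage cost?

The labelled reaction is `C[CH2:7][C:5](=O)/[C:8](N)=[CH:6]/N>>C[CH2:7][CH:6](N)[C:8](N)=[C:5]=O`. As drawn, the reactant is a ketone. C5 is the carbonyl carbon and carries the oxygen, the methylene carbon C7 of the ethyl group, and C8. C8 bears an amino group and is drawn with a double bond to C6. C6 bears one hydrogen and a second amino group. In the product `C[CH2:7][CH:6](N)[C:8](N)=[C:5]=O` the ethyl group stands on C6, which has become a saturated carbon. C5 keeps its oxygen and is now drawn with a double bond to C8 as well. Reading the two drawings against each other, C7-C5 breaks and C7-C6 forms. C5-C8 rises to a double bond and C8-C6 drops to a single bond. The reacting atoms C7, C5, C8 and C6 form a ring of four atoms at the transition state.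

What would one expect from the structures alone? The forecaster reasoned that a saturated carbon migrating across a span of three atoms has no electronically easy route. It pictured the ethyl fragment hovering over the unit of C5, C8 and C6. The forecaster thought that the two amino groups and the oxygen would stabilise what the ethyl group leaves. It reasoned that the old carbon-carbon bond must be almost gone before the new one could take over, so the cost should still be high. The forecaster judged the product to be the poorer structure in energy and therefore expected a late transition state. It reasoned that the breaking bond must stretch and the forming bond would complete afterward, so that C7-C5 should change before C7-C6. The forecaster expected one continuous passage over a single saddle, with no intermediate.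

Now the path itself, from the reactant end to the product end. Two conventions come in here: energies are given in electronic energy at B3LYP-D3(BJ)/def2-SVP in the gas phase, unless something else is named, and a barrier is counted from the minimum at the reactant end of the path; by bond order is meant the Wiberg bond order in the IAO basis, by charge the IAO charge.

The thing to watch on the way up is where C7 stands between its two partners: at 27% of the stretch of the path in which the bonds change the electronic energy at B3LYP-D3(BJ)/def2-SVP in the gas phase is 68.2 kcal/mol above the minimum at the reactant end of the path, with C7-C6 at 2.35 Å (bond order 0.11), C7-C5 at 1.92 Å (0.68). As for the top of the path, the transition state lies at 47% of the stretch of the path in which the bonds change. The calculation finds a barrier of 76.2 kcal/mol in electronic energy above the minimum at the reactant end of the path at B3LYP-D3(BJ)/def2-SVP in the gas phase, and on the same geometries a barrier of 79.2 kcal/mol in electronic energy above the minimum at the reactant end of the path at ωB97M-V/def2-TZVP//B3LYP-D3(BJ)/def2-SVP in the gas phase. Beyond the top the same two distances are read again, close to the product end: at 96% of the stretch of the path in which the bonds change the electronic energy at B3LYP-D3(BJ)/def2-SVP in the gas phase is 47.1 kcal/mol above the minimum at the reactant end of the path, with C7-C6 at 1.74 Å (bond order 0.89), C7-C5 at 2.46 Å (0.03).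

The answers can now be set against the forecast. On the height, the blind forecast of 50.0 kcal/mol for the barrier in electronic energy above the minimum at the reactant end of the path at B3LYP-D3(BJ)/def2-SVP in the gas phase lies 26.2 kcal/mol under the calculated value. The blind forecast that the transition state would be late does not hold: judged by how far the bond changes have come, the transition state is central. The sequence of the two bonds to C7: the forecast that C7-C5 would change before C7-C6 along the path has the numbers leaning in its favour: the bond orders put C7-C5 ahead, though the lead is not wide enough on every measure for a firm call. Concerning the form of the profile, the forecast that the path would run in one stage holds: the path has a single stage.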